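Question: for the step `C#[C:9][CH:5](N)[C:1](N)=[O:2]>>C#[C:9][O:2]/[C:1](N)=[CH:5]/N`, how high is the barrier, how long are the two changing bonds at the saddle point, and where on the path does the saddle point lie?

The forecaster could see the two drawn structures, `C#CC(N)C(N)=O` and `C#CO/C(N)=C/N`, the list of bonds that change, and the method to be used. It could see no energy, no length and no bond order from the calculation.

The drawn structures say this much. The ethynyl carbon C9 sits on the saturated carbon C5, which also carries an amino group and the amide carbon C1. In the product C9 is attached to the former carbonyl oxygen O2. The bond C9-O2 forms and the bond C5-C9 breaks. C5-C1 rises to a double bond, and C1-O2 drops to a single bond. The reacting atoms C5, C1, O2 and C9 form a ring of four atoms at the transition state.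

The forecaster reasoned that a thermal shift of a carbon group across three atoms should be intrinsically difficult. In the forecaster's view the migrating carbon would have to keep partial bonding to both ends of the fragment through a small cyclic array. It thought that the compact orbital of the ethynyl carbon could bridge somewhat better than an alkyl group would, but that this would only moderate the barrier. The forecaster assumed that the two amino groups would take a little further off the barrier. The forecaster argued that the reactant should be stabilised by its amide group. It reasoned that the product would give this up for an enamine and a weak ether linkage to the alkyne carbon. The forecaster concluded that the step should cost energy, which it thought would push the saddle point toward the product side. For the geometry it expected the breaking bond to be stretched beyond a normal single bond, and it expected the forming bond to be the shorter of the two.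

Now the calculation, starting with geometry. The forming bond comes out as C9-O2 at 1.45 Å at the transition state, against C9-O2 at 1.30 Å at the product end of the path. The blind forecast of 1.95 Å for C9-O2 at the transition state is 0.50 Å longer than the calculated value. The breaking bond starts as C5-C9 at 1.47 Å at the reactant end of the path, and the optimised saddle point has C5-C9 at 1.93 Å at the transition state. On this second distance, the forecast of 2.15 Å for C5-C9 is 0.22 Å longer than the calculated value.

Lengths alone leave open how much of each change has been made, and for that question a convention is needed: by bond order is meant the Wiberg bond order in the IAO basis, by charge the IAO charge, at B3LYP-D3(BJ)/def2-SVP. The saddle point carries a C9-O2 bond order of 0.85 at the transition state and a C5-C9 bond order of 0.49. Counted as progress, C9-O2 has made 74% of its change in bond order, while C5-C9 has made 53% of its change in bond order. The two bonds that only change their order show a C5-C1 bond order of 1.18 and a C1-O2 bond order of 1.20. For the pair of forming and breaking bonds, on average the two forming and breaking bonds stand at 64% of their change in bond order. As to the place of the saddle point on the path: the blind forecast that the transition state would be late holds: the saddle point is late.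

The energies remain, and their convention is stated once: the level is ωB97M-V/def2-TZVP//B3LYP-D3(BJ)/def2-SVP in the gas phase and the energies are given in electronic energy, unless something else is named; a barrier is counted from the minimum at the reactant end of the path. Between the two minima the computation yields a reaction energy in electronic energy between the minima at the two ends of the path at ωB97M-V/def2-TZVP//B3LYP-D3(BJ)/def2-SVP in the gas phase that comes to 40.9 kcal/mol. The climb to the four-atom ring is an 86.8 kcal/mol barrier in electronic energy above the minimum at the reactant end of the path at ωB97M-V/def2-TZVP//B3LYP-D3(BJ)/def2-SVP in the gas phase. The blind forecast of 60.0 kcal/mol for the barrier in electronic energy above the minimum at the reactant end of the path at ωB97M-V/def2-TZVP//B3LYP-D3(BJ)/def2-SVP in the gas phase lies 26.8 kcal/mol under the calculated value.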